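`CO[B:3](OC)[C@H:6]1[CH:7]=[CH:5][CH:4]=[C:1]1c1ccncc1>>CO[B:3](OC)[C@@:1]1(c2ccncc2)[CH:6]=[CH:7][CH:5]=[CH:4]1`

`CO[B:3](OC)[C@H:6]1[CH:7]=[CH:5][CH:4]=[C:1]1Cl>>CO[B:3](OC)[C@@:1]1(Cl)[CH:6]=[CH:7][CH:5]=[CH:4]1`

Each of the two reactions drawn here, read from left to right, is a [1,5]-sigmatropic shift of a boryl group around a cyclopentadiene ring.

Both reactions share the same frame: a ring of five carbon atoms and a dimethoxyboryl group, in which the boron atom keeps its two methoxy groups from one side of the arrow to the other. In each reactant, B3 is attached to C6, a ring carbon that also bears one hydrogen. C6 has C1 and C7 as its ring neighbours, and the two ring double bonds are drawn between C1 and C4 and between C5 and C7. The reaction is the same in both cases: B3-C1 forms and B3-C6 breaks, in the same step. Within the ring, C6-C7 and C4-C5 each rise to a double bond, while C1-C4 and C5-C7 each drop to a single bond. The one group that differs stands on C1. The 4-pyridyl member carries there a pyridine ring, joined through the carbon opposite its nitrogen, and the chloro member carries a chlorine atom. The changed group therefore sits directly on an atom that gains a bond, and it is the ring neighbour of C6, whose bond to boron breaks. In each product, C1 bears both the boron atom and the group and has no hydrogen, and C6 keeps its hydrogen as a carbon of the new diene.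

The kind of energy and the medium stay the same throughout: electronic energy, in the gas phase; no structure is optimised anew for either level: the geometries are those of B3LYP-D3(BJ)/def2-SVP; both members' barriers are counted from the reactant at its lowest located minimum; two barriers that lie 1.0 kcal/mol or less apart count as too close to call.

For the 4-pyridyl member the barrier at B3LYP-D3(BJ)/def2-SVP is 21.9 kcal/mol, for the chloro member it is 20.3 kcal/mol, a gap of 1.6 kcal/mol with the chloro member as the lower.

At B3LYP-D3(BJ)/def2-TZVP the calculation gives 22.8 kcal/mol for the 4-pyridyl member and 21.6 kcal/mol for the chloro member; between the two lies a gap of 1.2 kcal/mol, the chloro member being the lower.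

From B3LYP-D3(BJ)/def2-SVP to B3LYP-D3(BJ)/def2-TZVP the 4-pyridyl member's barrier moves by +0.9 kcal/mol and the chloro member's by +1.3 kcal/mol; the chloro member's barrier less the 4-pyridyl member's makes a gap of -1.6 kcal/mol before the change and of -1.2 kcal/mol after, a move of 0.4 kcal/mol.

Among 71 counted pairs that 53 reactions of the class form, 0.8 kcal/mol is the median size of a barrier's move and 0.2 kcal/mol that of a gap's; eight of ten gaps move by 0.5 kcal/mol or less; of the 45 pairs whose gap is called at B3LYP-D3(BJ)/def2-SVP, the order is kept at B3LYP-D3(BJ)/def2-TZVP by 38, turned round by none and too close to call for 7; the count holds this pair too.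

As for a further pair of this class, the estimate of the gap at B3LYP-D3(BJ)/def2-TZVP is the gap at B3LYP-D3(BJ)/def2-SVP, to within 0.5 kcal/mol in eight cases of ten; a barrier by itself moves by 0.8 kcal/mol in the median, at least twice as far as a gap (0.2 kcal/mol); what is counted is how the change of level carries through a pair, not the error of either level.

Here the gap moves by 0.4 kcal/mol and so lies within the 0.5 kcal/mol that eight of ten keep; the chloro member has the lower barrier at B3LYP-D3(BJ)/def2-SVP and at B3LYP-D3(BJ)/def2-TZVP alike: the order holds.

How often such an estimate holds was counted on some computed cases of the class; for further cases it may hold less often.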